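`[CuH:4]<-1<-2(<-[CH:3](Cn3c4c(cc(cc4)[N+](=O)[O-])c(=O)n3Cc3ccccc3)=[CH2:5]2)<-[P](CC[P:1]1(C(C)C)C(C)C)(C(C)C)C(C)C`

The organic partner is a terminal alkene, C3-C5, held side-on by Cu4, as the step displays: `[CuH:4]<-1<-2(<-[CH:3](Cn3c4c(cc(cc4)[N+](=O)[O-])c(=O)n3Cc3ccccc3)=[CH2:5]2)<-[P](CC[P:1]1(C(C)C)C(C)C)(C(C)C)C(C)C>>[Cu:4]<-1([C@H:3]([CH3:5])Cn2n(Cc3ccccc3)c(c3cc([N+]([O-])=O)ccc32)=O)<-[P](C(C)C)(C(C)C)CC[P:1]1(C(C)C)C(C)C`. C3 carries a side chain that ends in a fused nitrogen ring system bearing nitro, carbonyl and benzyl groups. Cu4 also holds H4 as a hydride. In the starting complex Cu4 holds bis(diisopropylphosphino)ethane. Both phosphorus atoms of this ligand sit on Cu4, P1 among them, and close a chelate ring. In kind, the step is an insertion of an alkene into a copper-hydrogen bond that leaves copper on the inner carbon. In the drawing C5-H4 forms while Cu4-H4 and Cu4-C5 break.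

The drawing leaves some matters open. Which carbon receives H4, and which keeps Cu4? The direction of addition was fixed by the drawing and not found by the calculation, and the direction with Cu4 on C5 is not part of this account. Does another group, such as the nitro group, take the hydride instead? No other reactive group of the molecule was tried. Which spin state do the structures share? All three points were computed with paired spins, as a singlet. A neural network potential named OrbMol v2 yielded structures and energies; OrbMol v2 aims to copy ωB97M-V/def2-TZVPD, and a small network trained at this level on similar steps corrected geometries and energies alike.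

Consider first the moving hydrogen. At the start Cu4-H4 is 1.59 Å, at the saddle point 1.60 Å. At the transition state C5-H4 is 1.67 Å, at the end 1.10 Å. The contacts between copper and carbon come next. At the transition state Cu4-C5 measures 2.08 Å; it is 2.13 Å at the start and 2.97 Å at the end. Cu4-C3 is 2.01 Å at the end. In the final drawing C5 is a methyl group, and C3 bears Cu4, C5, the side chain and one hydrogen. C3-C5 moves from 1.36 Å through 1.42 Å in the transition state to 1.53 Å. Cu4-P1 runs from 2.26 Å at the saddle to 2.29 Å at the end.

Gas-phase electronic energy is meant, measured from the first minimum. Passing the saddle point costs a barrier that comes to 6.9 kcal/mol. A single starting conformer stands behind the barrier. The second minimum sits 15.8 kcal/mol below the first. The final structure has a return barrier of 22.7 kcal/mol. Electronic energies include no zero-point energy, and a hydrogen moves in this step.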